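In `c1ccc([C:3]([O:1][CH2:5][CH:8]=[CH2:9])=[S:6])nc1`, C3 bears a pyridine ring, attached through the ring carbon next to the ring nitrogen, and also carries S6 by a double bond and O1 by a single bond. O1 bears an allyl group: the methylene carbon C5, then C8 with its one hydrogen, then the terminal methylene carbon C9, which is joined to C8 by a double bond. The product `c1ccc([C:3](=[O:1])[S:6][CH2:9][CH:8]=[CH2:5])nc1` has a carbonyl group made up of C3 and O1, and S6 on C3 bears the allyl group through C9, with the double bond of that group between C8 and C5. As drawn, from left to right, this step is a [3,3] rearrangement of an O-allylic thiono compound to the S-allylic thiolo compound, drawn as one step. The new single bond is S6-C9, which joins the sulfur to the alkene terminus of the reactant. O1-C5, the bond from the oxygen to the methylene carbon, is gone. C3-O1 rises to a double bond and S6-C3 drops to a single bond. In the allyl chain, C8-C9 drops to a single bond and C5-C8 rises to a double bond. The reacting atoms O1, C3, S6, C9, C8 and C5 form a ring of six atoms. Hydrogen is the only substituent on C5, C8 and C9 beyond the atoms of that ring. Electronic energies in the gas phase are used throughout; each reaction energy is taken between the reactant and the product, each at its lowest located minimum; both levels are run on one set of geometries, from B3LYP-D3(BJ)/def2-SVP. The reaction energy of this step is -13.3 kcal/mol at B3LYP-D3(BJ)/def2-SVP, -15.7 kcal/mol at B3LYP-D3(BJ)/def2-TZVP: a shift of -2.4 kcal/mol. Over 367 counted steps of this class, the same change of level shifts the reaction energy by -2.3 kcal/mol in the median, by -2.7 kcal/mol to -1.8 kcal/mol in eight of ten; among those counted, this step lies inside that span. For a further step in this class, the reaction energy at B3LYP-D3(BJ)/def2-TZVP is estimated as the one at B3LYP-D3(BJ)/def2-SVP less 2.3 kcal/mol, usually to within 0.5 kcal/mol, as far as that span reaches from the median; such a margin covers the move from one level to the other and says nothing of the error left at the second. Worked on this step, -13.3 kcal/mol less 2.3 kcal/mol makes -15.6 kcal/mol, where B3LYP-D3(BJ)/def2-TZVP gives -15.7 kcal/mol; the difference, 0.1 kcal/mol, is inside the margin; taken over unchanged, the value at B3LYP-D3(BJ)/def2-SVP would lie 2.4 kcal/mol from the one at B3LYP-D3(BJ)/def2-TZVP.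

How often such an estimate holds was counted on some computed cases of the class; for further cases it may hold less often.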